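`CN(O)[C:6](=[CH2:4])[CH2:1][CH2:3][NH2:8]`

Start with what you can read off the drawing. C6 is an alkene carbon: it carries a nitrogen with a methyl group and a hydroxyl group, and its double bond runs to the terminal methylene C4. Its other neighbour, the methylene C1, is joined to the methylene C3, and C3 bears the primary amino group with N8. Here is the reaction: `CN(O)[C:6](=[CH2:4])[CH2:1][CH2:3][NH2:8]>>CN(O)[C:6]([CH3:4])=[CH2:1].[NH:8]=[CH2:3]`. The class of this step gathers steps that start from one molecule, drawn from two public data sets and recomputed at one level, in each of which, as here, a carbon-hydrogen bond forms, a carbon-carbon bond breaks, a hydrogen-nitrogen bond breaks, a carbon-carbon single bond becomes a double bond, a carbon-nitrogen single bond becomes a double bond and a carbon-carbon double bond becomes a single bond. In the steps of one class the same bonds change and the same ones share an atom; the members have at most 10 non-hydrogen atoms.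

What happens to this one molecule? H8 sits on N8 in the reactant and on C4 in the product: N8-H8 breaks and C4-H8 forms. C1-C3 breaks as well. C3-N8 rises to a double bond. C1-C6 rises to a double bond, while C6-C4 drops to a single bond. Which atoms take part at the saddle point? C4, C6, C1, C3, N8 and H8 form a ring of six atoms there. And what is new at the end? You get two molecules: `[CH2:1]=[C:6]([CH3:4])N(C)O`, in which C4 is a methyl carbon and C1 is the new terminal methylene on C6, and `[CH2:3]=[NH:8]`, in which C3 is a methylene double-bonded to N8, and N8 bears one hydrogen.

One level throughout, B3LYP-D3(BJ)/def2-SVP, gas phase, geometries and harmonic frequencies included; in this class one molecule passes through the saddle point; each barrier is taken from the minimum at the reactant end of the path. Zero-point energy is what a molecule's vibrations keep at absolute zero; a barrier takes in its change from starting point to saddle point. The electronic barrier of this step, 42.2 kcal/mol, becomes 37.6 kcal/mol with zero-point energy: the correction amounts to -4.6 kcal/mol. Among 44 steps of this class the correction runs from -5.4 kcal/mol to -3.5 kcal/mol in four cases of five, with -4.6 kcal/mol as its median; the step told here lies inside that range. With 4.6 kcal/mol taken off, the electronic barrier met the barrier with zero-point energy within 1.1 kcal/mol in at least four of five counted steps; the same serves for a further step of the class. Checked on this step itself: 37.6 kcal/mol from the rule, 37.6 kcal/mol from the calculation, a distance of 0.0 kcal/mol, inside the margin.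

How often such an estimate holds was counted on some computed cases of the class; for further cases it may hold less often.

On the same geometries the more reliable ωB97M-V/def2-TZVP gives this step an electronic barrier of 49.2 kcal/mol.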